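`O=[C:2]=[CH:6]F.CO[C:3](OC)=[CH2:4]>>CO[C:3]1(OC)[C:2](=O)[C@@H:6](F)[CH2:4]1`

One molecule is a ketene with a fluorine on its terminal carbon; the other is an alkene whose inner carbon bears two methoxy groups and whose outer end is a methylene group. The product is a cyclobutanone. Two bonds form, C6-C4 and C2-C3.

For the fluoroketene and the dimethoxy alkene, the reactant end of the path is one complex in which the two partners lie side by side.

Reactant end of the path, transition state, product end: in that order, the labelled atoms' IAO charges, at B3LYP-D3(BJ)/def2-SVP, in e: C6 -0.06, 0.07, 0.13; C2 0.38, 0.26, 0.32; C3 0.40, 0.37, 0.35; C4 -0.47, -0.27, -0.29.

C2 is the central carbon of the ketene, doubly bonded to oxygen on one side and to the fluorine-bearing carbon on the other. In the calculation, on the way to the transition state C2 has become more negative by 0.12 e: the largest such shift among the labelled atoms.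

C4 is the methylene end of the alkene, next to the carbon that holds the two methoxy groups. By the computed charges, the largest shift toward positive charge among the labelled atoms on the way to the transition state is C4's: 0.20 e.

Summed without regard to sign, the charge on the labelled atoms is smaller at the transition state than at either end of the path.

The Wiberg bond orders (IAO basis, at B3LYP-D3(BJ)/def2-SVP) of the bonds that change, again at the reactant end of the path, the transition state and the product end: C6-C4 0.01, 0.30, 0.97; C2-C3 0.01, 0.55, 0.87; C6-C2 1.67, 1.33, 0.91; C3-C4 1.68, 1.17, 0.94.

C2-C3 joins the carbonyl carbon to the carbon with the two methoxy groups, and C6-C4 joins the fluorine-bearing carbon to the methylene group. By these bond orders, at the transition state C2-C3, which forms, has gone through 63% of its change in bond order, the most among the bonds that form or break, and C6-C4, which forms, through 31%, the least.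

The Wiberg orders of an atom's own changing bonds, summed at the reactant end of the path, then at the transition state, then at the product end: C2 (C2-C3 and C6-C2): 1.68, 1.88, 1.78, with its highest value at the transition state; C4 (C6-C4 and C3-C4): 1.69, 1.47, 1.91, with its lowest value at the transition state.

For the closing of the four-membered ring, the calculation gives a barrier in electronic energy above the separated molecules at ωB97M-V/def2-TZVP//B3LYP-D3(BJ)/def2-SVP in the gas phase that comes to 18.5 kcal/mol.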